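`c1(OC)ccccc1N1CCN(CCn2c(c3cscc3n(C[C:3]#[CH:2])c2=O)=O)CC1.c1c(ccc(c1)[N:5]=[N+:9]=[N-:1])OC`

We begin with the bonds that have to be made, C2-N5 and C3-N1, and the reaction on the board is `c1(OC)ccccc1N1CCN(CCn2c(c3cscc3n(C[C:3]#[CH:2])c2=O)=O)CC1.c1c(ccc(c1)[N:5]=[N+:9]=[N-:1])OC>>C([c:3]1[n:1][n:9][n:5]([cH:2]1)-c1ccc(cc1)OC)n1c(n(CCN2CCN(c3ccccc3OC)CC2)c(=O)c2c1csc2)=O`. Nothing is cut outright here: the two molecules join. We also keep an eye on C2-C3 inside the alkyne, and on N5-N9 and N9-N1 inside the azide.

Let us read the atoms off the drawing. C2 is the terminal alkyne carbon and carries its hydrogen. Its neighbour C3 carries a methylene group, which is tied to a ring nitrogen of the substrate's fused ring system. In the anisyl azide, N5 carries the methoxyphenyl ring, N1 is the terminal nitrogen, and N9 sits between them. C2 pairs with N5 and C3 pairs with N1, so the new ring closes through N9. A five-membered ring stands in the product. This is a cycloaddition of an azide to a terminal alkyne that gives the 1,4-triazole.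

That leaves us with several open questions. Which pair of atoms stands closer at the transition state? How far has each bond changed there? Which partner gives electrons? How high is the climb, and where does the step end? The source of both energies and geometries is a neural network potential, OrbMol v2. The potential aims to copy ωB97M-V with def2-TZVPD. Energies and geometries both carry a correction from a small network trained on related steps at the potential's target DFT level.

Take the geometry of the saddle point. Looking at the two new contacts, C2-N5 at the saddle, 2.15 Å, is longer than C3-N1, 2.11 Å. For comparison, the product has C2-N5 of length 1.35 Å at the product end and a C3-N1 distance of 1.36 Å at the path's product end.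

Now for how far the bonds have changed. Charges and Wiberg bond orders come from GFN2-xTB. The new bonds carry a C2-N5 bond order of 0.24 in the transition state and a C3-N1 bond order of 0.28. Inside the alkyne we read a C2-C3 bond order of 2.58. Inside the azide we read an N5-N9 bond order of 1.47 and an N9-N1 bond order of 2.04.

Which way does the electron density go between the partners? The substrate has given up electron density at the saddle point, and the anisyl azide has taken up electron density at the saddle point.

We turn to the energies. For these, the measure is gas-phase electronic energy, from the separate molecules.

How high is the climb, then? The calculation finds a barrier of 14.4 kcal/mol. And for the step as a whole, we write down an energy of reaction of -84.4 kcal/mol between the separated, relaxed molecules of the two sides. The path was followed from one starting conformer.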